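`Cl[C:3]([CH:7]=[CH2:9])=[CH2:5].O=C[C:2](F)=[CH2:4]`

The ring of atoms in which the bonds change has six members at the saddle point of this step: C2, C4, C5, C3, C7 and C9. Here is the step as a bench chemist draws it: `Cl[C:3]([CH:7]=[CH2:9])=[CH2:5].O=C[C:2](F)=[CH2:4]>>O=C[C@@:2]1(F)[CH2:9][CH:7]=[C:3](Cl)[CH2:5][CH2:4]1`. Reading the drawing from left to right, the chlorine sits on C3 of the four-carbon partner, and C2 of the other partner carries the fluorine and the formyl group. Two bonds must form, C9-C2 and C5-C4. C7-C3 rises to a double bond, while C9-C7, C3-C5 and C2-C4 each drop to a single bond. The product is a six-membered ring with chlorine on one alkene carbon and with fluorine and formyl on C2.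

As drawn, from left to right, this step is a Diels-Alder reaction.

The saddle point is the exo one, with the formyl group s-cis to the reacting C2-C4 double bond. It and the minima on both sides were optimised at B3LYP-D3(BJ)/def2-SVP, and every other level here is a single point on those geometries. How high is the barrier, and how far does that number differ from level to level? What does the whole step release at each level?

For the energies, unless something else is named, barriers are counted from the separated molecules and given in electronic energy, in the gas phase, at B3LYP-D3(BJ)/def2-SVP. The level that found the geometry gives a barrier of 9.9 kcal/mol in electronic energy above the separated molecules at B3LYP-D3(BJ)/def2-SVP in the gas phase. The next level changes the basis set alone, and its single point yields a barrier of 12.9 kcal/mol in electronic energy above the separated molecules at B3LYP-D3(BJ)/def2-TZVP//B3LYP-D3(BJ)/def2-SVP in the gas phase. Another functional on that same basis set yields a barrier of 10.1 kcal/mol in electronic energy above the separated molecules at PBE0-D3(BJ)/def2-TZVP//B3LYP-D3(BJ)/def2-SVP in the gas phase.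

Now the whole step, from the open-chain partners to the ring. The geometry's own level gives a reaction energy of -48.2 kcal/mol in electronic energy between the separate, relaxed molecules of the two sides at B3LYP-D3(BJ)/def2-SVP in the gas phase. The single point with the new basis set gives a reaction energy of -41.8 kcal/mol in electronic energy between the separate, relaxed molecules of the two sides at B3LYP-D3(BJ)/def2-TZVP//B3LYP-D3(BJ)/def2-SVP in the gas phase. The single point with the other functional gives a reaction energy of -53.0 kcal/mol in electronic energy between the separate, relaxed molecules of the two sides at PBE0-D3(BJ)/def2-TZVP//B3LYP-D3(BJ)/def2-SVP in the gas phase.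

Back to the barrier, and to the size of the shift at each single point. With B3LYP-D3(BJ)/def2-SVP as the reference, B3LYP-D3(BJ)/def2-TZVP//B3LYP-D3(BJ)/def2-SVP gives a barrier, counted from the separated molecules, that is 3.0 kcal/mol higher, in electronic energy in the gas phase. That leaves the single point with the other functional. With B3LYP-D3(BJ)/def2-SVP as the reference, PBE0-D3(BJ)/def2-TZVP//B3LYP-D3(BJ)/def2-SVP moves the barrier, counted from the separated molecules, by no more than 0.2 kcal/mol, in electronic energy in the gas phase: the two values count as about the same.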